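`CC(=O)[c:6]1cc[c:2]([O:5][CH2:8]/[CH:3]=[CH:9]/C)[cH:1][cH:7]1`

Two bonds are on our board: C1-C9 has to be made and O5-C8 has to be broken, in the step `CC(=O)[c:6]1cc[c:2]([O:5][CH2:8]/[CH:3]=[CH:9]/C)[cH:1][cH:7]1>>CC(=O)[C:6]1=[CH:7][C@H:1]([C@H:9](C)[CH:3]=[CH2:8])[C:2](=[O:5])C=C1`. As drawn, from left to right, this step is a Claisen-type [3,3]-sigmatropic rearrangement of an allyl vinyl or allyl aryl ether, sulfide or amine.

Let us read the reactant. O5 links the ring carbon C2 to the methylene carbon C8, C8 carries C3, and C3 is doubly bonded to C9, which bears a methyl group. C1 is the ring carbon beside C2, and the acetyl group stands on C6, across the ring from C2. In the product, C1 carries a hydrogen and is bonded to C9, and C9 bears the methyl group and a vinyl group. Around the two main bonds the drawing changes too: C2-O5 rises to a double bond, C8-C3 rises to a double bond, and C3-C9 drops to a single bond. Inside the ring, C1-C2 and C1-C7 drop to a single bond, and C7-C6 rises to a double bond.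

We take the structures from an optimisation at B3LYP-D3(BJ)/def2-SVP in the gas phase: the reactant, the product and the saddle point between them, where C1, C2, O5, C8, C3 and C9 form a ring of six atoms in a boat shape. Every other level here is a single point on those structures. How high is the barrier at each level? What is the reaction energy at each? How far does each barrier lie from the one at the level of the optimisation?

Energies are given in electronic energy at B3LYP-D3(BJ)/def2-SVP in the gas phase and a barrier is counted from the reactant at its lowest located minimum, unless something else is named. The step itself needs a 36.5 kcal/mol barrier in electronic energy above the reactant at its lowest located minimum at B3LYP-D3(BJ)/def2-SVP in the gas phase. A single point with another basis set brings a 35.4 kcal/mol barrier in electronic energy above the reactant at its lowest located minimum at B3LYP-D3(BJ)/6-31G(d)//B3LYP-D3(BJ)/def2-SVP in the gas phase. Turning to another functional and basis set, we write down a 44.8 kcal/mol barrier in electronic energy above the reactant at its lowest located minimum at M06-2X/def2-TZVP//B3LYP-D3(BJ)/def2-SVP in the gas phase. The last level on our board brings a 42.8 kcal/mol barrier in electronic energy above the reactant at its lowest located minimum at ωB97X-D/def2-TZVP//B3LYP-D3(BJ)/def2-SVP in the gas phase.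

Now the reaction energies, in the same order. We start with a 14.5 kcal/mol reaction energy in electronic energy between the reactant and the product, each at its lowest located minimum at B3LYP-D3(BJ)/def2-SVP in the gas phase. Beside it we write a 13.8 kcal/mol reaction energy in electronic energy between the reactant and the product, each at its lowest located minimum at B3LYP-D3(BJ)/6-31G(d)//B3LYP-D3(BJ)/def2-SVP in the gas phase. The next entry is a 15.7 kcal/mol reaction energy in electronic energy between the reactant and the product, each at its lowest located minimum at M06-2X/def2-TZVP//B3LYP-D3(BJ)/def2-SVP in the gas phase. The column ends with a 12.1 kcal/mol reaction energy in electronic energy between the reactant and the product, each at its lowest located minimum at ωB97X-D/def2-TZVP//B3LYP-D3(BJ)/def2-SVP in the gas phase.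

Back to the barrier, and to the gap between each single point and the level of the optimisation. We begin with the basis set: going from B3LYP-D3(BJ)/def2-SVP to B3LYP-D3(BJ)/6-31G(d)//B3LYP-D3(BJ)/def2-SVP, in electronic energy in the gas phase, lowers the barrier, counted from the reactant at its lowest located minimum, by 1.1 kcal/mol. Then we take the next name on the board: going from B3LYP-D3(BJ)/def2-SVP to M06-2X/def2-TZVP//B3LYP-D3(BJ)/def2-SVP, in electronic energy in the gas phase, raises the barrier, counted from the reactant at its lowest located minimum, by 8.3 kcal/mol. Finally, going from B3LYP-D3(BJ)/def2-SVP to ωB97X-D/def2-TZVP//B3LYP-D3(BJ)/def2-SVP, in electronic energy in the gas phase, raises the barrier, counted from the reactant at its lowest located minimum, by 6.3 kcal/mol.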